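What can be said about the height of this barrier before anything is computed for this molecule itself? Start with the drawing. The reactant is `C=[C:1]([C:9](N)=O)[NH:6][NH2:2]`. C1 is one end of a terminal carbon-carbon double bond, and it carries two groups: the primary amide through C9, and a hydrazine chain through N6, whose outer nitrogen N2 holds H2. The products are `N[CH:9]=O` and `[H]/[N:2]=[NH+:6]\[C-:1]=C`. Reading from one side to the other, C9-C1 breaks, N2-H2 breaks, and C9-H2 forms. The amide carbon leaves its place on C1 and takes a hydrogen from the end of the hydrazine with it. What stays is drawn with a positive charge on N6 and a negative charge on C1, and with N6-N2 as a double bond.

A molecule like this need not be treated alone, for there are relatives to borrow from. The members of the class share this much: C9-H2 forms, C9-C1 and N2-H2 break, and N6-N2 changes its bond order, from one reactant molecule, in the RGD1 data set, computed anew at B3LYP-D3(BJ)/def2-SVP. Nothing else is shared by rule. The numbers of the class are counted over 30 of the reactions of this class from the RGD1 data set that we have computed anew, each with a path of our own that joins its two ends.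

Where do these relatives put their saddle points? For the new bond to hydrogen the collection shows a median C9-H2 length of 1.44 Å at the transition states of the class and a 90th-percentile C9-H2 length of 1.51 Å. For the carbon-carbon bond that is given up it shows a median C9-C1 length of 2.46 Å and a 10th-percentile C9-C1 length of 2.13 Å. How do such figures carry over to the present case? For the bond being made, the class card's estimate of 1.44 Å for C9-H2 at the transition state, made without this reaction, came out 0.18 Å too long. For the bond to the amide carbon, the class card's estimate of 2.46 Å for C9-C1 at the transition state, made without this reaction, came out 0.34 Å too long. For the bond from nitrogen to hydrogen, the class card's estimate of 1.26 Å for N2-H2 at the transition state, made without this reaction, came out 0.26 Å too short. The optimised saddle point of this reaction has 1.26 Å for C9-H2 and 2.12 Å for C9-C1 and 1.52 Å for N2-H2 at the transition state.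

How far has each bond changed at that point? Here by bond order is meant the Wiberg bond order in the IAO basis, at B3LYP-D3(BJ)/def2-SVP. By that count, C9-H2 and C9-C1 are about equally far along at the transition state, and N2-H2 and C9-C1 are about equally far along at the transition state. As for its place on the path, the transition state is late.

Now to the energies, and a word on bookkeeping: barriers are counted from the minimum at the reactant end of the path; unless something else is named they are given in electronic energy, in the gas phase, at ωB97M-V/def2-TZVP//B3LYP-D3(BJ)/def2-SVP. The anchor is a median barrier of the class of 74.1 kcal/mol in electronic energy above the minimum at the reactant end of the path. Toward the easy end of the spread stands a 10th-percentile barrier of the class of 63.9 kcal/mol. What does that give for our molecule? In the event, the class card's estimate of 74.0 kcal/mol for the barrier in electronic energy above the minimum at the reactant end of the path at ωB97M-V/def2-TZVP//B3LYP-D3(BJ)/def2-SVP in the gas phase, made without this reaction, came out 11.8 kcal/mol too low. How good is this way of borrowing over the whole collection? The test yields a mean absolute error of 8.5 kcal/mol for the card's own estimate of the barrier in electronic energy (the median of the other members), each member left out in turn. For the molecule itself the calculation finds an 85.8 kcal/mol barrier in electronic energy above the minimum at the reactant end of the path at ωB97M-V/def2-TZVP//B3LYP-D3(BJ)/def2-SVP in the gas phase. What do the two fragments cost once they are made? The same path ends with a reaction energy of 65.1 kcal/mol in electronic energy between the minima at the two ends of the path at ωB97M-V/def2-TZVP//B3LYP-D3(BJ)/def2-SVP in the gas phase.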